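`C/[N:9]=[N+:2](\C)[N-:6]C1CC1.FC[C:8]#[CH:5]>>C[N:9]1[N:2](C)[N:6](C2CC2)[CH:5]=[C:8]1CF`

`COC(=O)[N-:6]/[N+:2](C)=[N:9]/C.FC[C:8]#[CH:5]>>COC(=O)[N:6]1[N:2](C)[N:9](C)[C:8](CF)=[CH:5]1`

The pair shown is made of two reactions of a single class: from left to right as drawn, a 1,3-dipolar cycloaddition of an azimine to an alkyne each time.

The single change between the two structures is the group on N6: a cyclopropyl ring in the cyclopropyl member, a methoxycarbonyl group in the methoxycarbonyl member. On the left-hand side of each reaction stand two separate molecules. One is the azimine, a chain of three nitrogens, N9, N2 and N6, with a methyl group on N9 and another on N2; N2 carries a formal plus charge and N6 a formal minus charge. The other is the alkyne, with a hydrogen on C5 and a fluoromethyl group on C8. On the right-hand side stands one molecule, a five-membered ring of N9, N2, N6, C5 and C8, with no formal charges. In both members the right-hand side has two bonds that the left-hand side lacks: N9-C8 and N6-C5. N9-N2, a double bond on the left, drops to a single bond. C8-C5, a triple bond on the left, is a double bond on the right. The changed group sits directly on N6, one of the atoms with a new bond: on the left at the charged end of the chain, on the right on a ring nitrogen bonded to C5. The cyclopropyl ring is joined to N6 through a ring carbon, the methoxycarbonyl group through its carbonyl carbon.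

Neither kind of energy has structures of its own: structures and harmonic frequencies are those of B3LYP-D3(BJ)/def2-SVP; lower means further towards the negative; at 1.0 kcal/mol or less apart, two reaction energies are too close to call; both reaction energies are defined alike: the difference between the separate, relaxed molecules of the two sides, with the left-hand side subtracted; only the kind of energy changes; level and medium stay B3LYP-D3(BJ)/def2-SVP and the gas phase; in the zero-point-corrected energy each molecule's electronic energy is raised by the zero-point energy of its harmonic vibrations.

The reaction energies in electronic energy are -59.4 kcal/mol (the cyclopropyl member) and -67.6 kcal/mol (the methoxycarbonyl member); the difference comes to 8.2 kcal/mol, and the lower value belongs to the methoxycarbonyl member.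

Taken in the zero-point-corrected energy, the reaction energy is -55.2 kcal/mol in the cyclopropyl member's case and -63.3 kcal/mol in the methoxycarbonyl member's; the methoxycarbonyl member's reaction energy is the lower of the two, by 8.1 kcal/mol.

On paper, the methoxycarbonyl member's reaction forwards and the cyclopropyl member's backwards add up to an exchange, whose energy is the methoxycarbonyl member's reaction energy less the cyclopropyl member's.

The step from electronic energy to the zero-point-corrected energy changes the reaction energy of the cyclopropyl member by +4.2 kcal/mol and that of the methoxycarbonyl member by +4.3 kcal/mol; the difference between the two changes by 0.1 kcal/mol, from -8.2 kcal/mol to -8.1 kcal/mol.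

The count for this class covers 570 pairs built from 377 reactions: a pair's difference changes by a median of 0.2 kcal/mol, against 4.0 kcal/mol for a reaction energy alone, both as sizes; in eight pairs out of ten the change is 0.4 kcal/mol or less; of 447 pairs with a lower member in electronic energy, that member is still the lower in the zero-point-corrected energy in 431, the other one in none, and the call is too close in 16; that count includes this pair.

For a pair of the class that was not counted, the difference in electronic energy serves as the estimate in the zero-point-corrected energy, to within 0.4 kcal/mol eight times out of ten; of the 447 ranked pairs the ranking survives in 431; one reaction energy alone shifts by 4.0 kcal/mol in the median, at least double the 0.2 kcal/mol of a difference; the 0.4 kcal/mol reflects how the differences scatter, not how accurate the harmonic treatment is.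

Held against that rule, this pair's difference changes by 0.1 kcal/mol, within the rule's 0.4 kcal/mol; in electronic energy as in the zero-point-corrected energy, the lower reaction energy belongs to the methoxycarbonyl member.

How often such an estimate holds was counted on some computed cases of the class; for further cases it may hold less often.

On the same geometries the more reliable ωB97M-V/def2-TZVP gives electronic reaction energies of -58.9 kcal/mol for the cyclopropyl member and -65.0 kcal/mol for the methoxycarbonyl member.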